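In `[CH3:5][OH:9].FC(F)(F)[C:2](C1OCCO1)=[O:1]>>[CH2:5]=[O:9].FC(F)(F)[C@H:2](C1OCCO1)[OH:1]`, the carbonyl carbon C2 of the ketone carries two groups besides O1: a trifluoromethyl group and a dioxolane ring, bound through the ring carbon that stands between the ring oxygens. The other reacting carbon, C5, is the methyl carbon of methanol; it carries three hydrogens, H5 among them, and O9, which in turn carries H9. As drawn, from left to right, this step is an uncatalysed transfer of two hydrogens from an alcohol to a carbonyl group. The ring on the ketone has five members, three carbons and two oxygens. The trifluoromethyl carbon holds three fluorines, and it and the ring carbon are the two carbons directly attached to C2. The ketone has no hydrogen on C2, and O1 has none either. Methanol supplies both: H5 comes from C5, H9 from O9. Two bonds form, H5-C2 and H9-O1. Two bonds break, H5-C5 and O9-H9. Each hydrogen thus stays on the same kind of atom: H5 passes from carbon to carbon, H9 from oxygen to oxygen. On the alcohol side, C5 and O9 each give up one hydrogen, and C5-O9 rises to a double bond, so methanol leaves as formaldehyde, `[CH2:5]=[O:9]`. On the ketone side, C2-O1 drops to a single bond, so the carbonyl group becomes a hydroxyl group on C2. The product `[OH:1][C@@H:2](C1OCCO1)C(F)(F)F` is a secondary alcohol. Its C2 carries four different groups: the former H5, the hydroxyl oxygen O1, the trifluoromethyl group and the dioxolane ring. C2 is therefore a stereocentre, and the drawing gives one configuration of it. The trifluoromethyl group and the dioxolane ring are drawn alike on both sides of the reaction, and both stay attached to C2. The bonds drawn as changing lie on six atoms: C2, O1, H5, H9, C5 and O9. Energies are electronic, at B3LYP-D3(BJ)/def2-SVP in the gas phase, counted from the complex of the two partners; how far a bond has come means the share made of its change in Wiberg bond order between the path's two ends. The barrier comes to 24.9 kcal/mol, the reaction energy to -5.5 kcal/mol. The saddle point in numbers: H5-C2 1.33 Å (bond order 0.47), H9-O1 1.25 Å (bond order 0.38), H5-C5 1.36 Å (bond order 0.45) and O9-H9 1.14 Å (bond order 0.49). At the saddle point the four forming and breaking bonds have come 49% of their way on the mean; its class, 133 steps computed alike, has a median of 51%, with eight of ten from 48% to 53%: this step lies at the lower edge of that span, within a point of its end. Of these steps the half with a reaction energy of +6.0 kcal/mol or under has its saddle points at a median of 50%, the other half at 52%: in this class the bonds have come less far at the saddle points of the less uphill steps; this step is of the less uphill half. Three classes computed alike, in the order of their median reaction energies, each with that median and with the median of how far the bonds have come at its saddle points: a 1,3-dipolar cycloaddition of a nitrile imine to an alkyne, 163 steps: -107.9 kcal/mol, 15%; a 1,3-dipolar cycloaddition of a nitrone to a nitrile, 68 steps: -16.6 kcal/mol, 40%; this step's class, 133 steps: +6.0 kcal/mol, 51%. On a next step of this step's class allow for 3 points to either side of the class's median: eight of ten or more of its steps lie within that; less far the less uphill that next step is.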